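Take `[CH:4]#[N+:3][CH2-:9].CCOC(=O)/[CH:8]=[CH:7]/C>>CCOC(=O)[C@H:8]1[CH:4]=[N:3][CH2:9][C@@H:7]1C` and name the bonds that have to be made and broken. C4-C8 forms and C9-C7 forms, so two new bonds have to be made. What has to be broken outright? Nothing: C8-C7 drops to a single bond, and every heavy atom of both partners is still there in the product.

Now read the partners one at a time. The three-atom partner is a chain: C4 carries one hydrogen and a triple bond to N3, N3 bears a formal positive charge, and C9 is a methylene end with a formal negative charge. The ester partner has a trans double bond between C8 and C7, with the ester group on C8 and the methyl group on C7.

Which end of the chain goes to which carbon? As drawn, C4 joins C8, the carbon with the ester group, and C9 joins C7, the carbon with the methyl group. Now walk round the product and count: C8, C4, N3, C9, C7 and back to C8, a ring of five atoms. What is left of the triple bond? A carbon-nitrogen double bond between C4 and N3, inside that ring. The formal charges on N3 and C9 are gone from the product as drawn, and C9 is a ring methylene between N3 and C7. C8 and C7 are stereocentres in the product, each with one hydrogen.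

Both new bonds form in the same step, and this step has one saddle point. In the transition state of this step, the ester carbonyl group is s-cis to the reacting C8-C7 double bond. How high is the barrier there?

No structure was relaxed in a solvent: each number there rests on single points at the gas-phase geometries and is set against the gas phase; energies are electronic, at B3LYP-D3(BJ)/def2-SVP, the barrier counted from the complex of the two partners; 0.5 kcal/mol or less counts as about the same.

For this step the calculation gives a barrier of 8.3 kcal/mol in the gas phase.

Keep the drawing in view: C4 and C9 are the two ends of the chain, and C8 and C7 are the two carbons of the double bond.

The conductor-like model lowers the barrier by 0.1 kcal/mol in acetonitrile and leaves it unchanged to the tenth of a kcal/mol in toluene: both count as about the same as in the gas phase.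

SMD raises the barrier by 0.4 kcal/mol in acetonitrile and leaves it unchanged to the tenth of a kcal/mol in toluene: both count as about the same as in the gas phase.

The conductor-like model and SMD lie within 0.5 kcal/mol of each other in the barrier, for each solvent.

The charges are IAO charges.

The labelled atoms are C4, N3 and C9 of the three-atom partner and C8 and C7 of the ester partner, and at them C4-C8 and C9-C7 form and C8-C7 drops to a single bond.

The labelled atoms bear 0.11 e less charge, whatever its sign, at the transition state than at the reactant end of the path.

Take 100 steps computed alike whose labelled atoms bear over 0.10 e less charge, signs aside, at the transition state: acetonitrile in the conductor-like model lowers the barrier in 31 of them, leaves it about the same in 35 and raises it in 34; this step is among the 35 with about the same barrier; in SMD acetonitrile leaves this step's barrier about the same.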